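The bonds I have to make in `C/[CH:4]=[CH:6]/[CH:5]=[CH2:2].Fc1cc(F)cc(C[CH:1]=[O:9])c1>>C[C@@H:4]1[CH:6]=[CH:5][CH2:2][C@@H:1](Cc2cc(F)cc(F)c2)[O:9]1` are C2-C1 and C4-O9. No atom pair loses its bond altogether. What gets broken is double-bond character. C1-O9 drops to a single bond. C2-C5 drops to a single bond. C6-C4 drops to a single bond. C5-C6 rises to a double bond. I check the product next. C4, C6, C5, C2, C1 and O9 make one ring of six atoms. The methyl group stays on C4, and the methylene with its difluorophenyl ring stays on C1.

As drawn, from left to right, this step is a hetero-Diels-Alder reaction of a diene with a heterodienophile.

Now I go to the saddle point. Its reacting atoms form a ring of six atoms, and the transition state is exo. That saddle point and the minima on both sides were optimised at B3LYP-D3(BJ)/def2-SVP. Every other level I use is a single point on those structures. Three questions are open. How high is the barrier at the geometry's own level? What do the other levels give? How far apart do the numbers lie?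

Here the level is B3LYP-D3(BJ)/def2-SVP in the gas phase, energies are told in electronic energy and a barrier is measured from the separated molecules, save where something else is named. I take the geometry's own level and commit to its number: the calculation gives a barrier of 15.1 kcal/mol in electronic energy above the separated molecules at B3LYP-D3(BJ)/def2-SVP in the gas phase. The first single point brings a barrier of 19.2 kcal/mol in electronic energy above the separated molecules at M06-2X/6-311+G(d,p)//B3LYP-D3(BJ)/def2-SVP in the gas phase. The second single point brings a barrier of 16.1 kcal/mol in electronic energy above the separated molecules at PBE0-D3(BJ)/def2-TZVP//B3LYP-D3(BJ)/def2-SVP in the gas phase.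

I turn to the two ends of the path. Where does the product lie against the separated reactants? I start again from the geometry's own level, with a -28.6 kcal/mol reaction energy in electronic energy between the separate, relaxed molecules of the two sides at B3LYP-D3(BJ)/def2-SVP in the gas phase. The first single point yields a -31.0 kcal/mol reaction energy in electronic energy between the separate, relaxed molecules of the two sides at M06-2X/6-311+G(d,p)//B3LYP-D3(BJ)/def2-SVP in the gas phase. The second single point yields a -31.5 kcal/mol reaction energy in electronic energy between the separate, relaxed molecules of the two sides at PBE0-D3(BJ)/def2-TZVP//B3LYP-D3(BJ)/def2-SVP in the gas phase.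

One step remains: the shift of the barrier against the geometry's own level. From B3LYP-D3(BJ)/def2-SVP to M06-2X/6-311+G(d,p)//B3LYP-D3(BJ)/def2-SVP the barrier, counted from the separated molecules, rises by 4.1 kcal/mol; both barriers are in electronic energy in the gas phase.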